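In `CC(=O)[CH:2]=[N+:1]=[N-:6].C[C:4]#[C:8]Br>>CC(=O)[C@@H:2]1[N:1]=[N:6][C:8](Br)=[C:4]1C`, the bonds to be made are C2-C4 and N6-C8, and no bond on the left is drawn as breaking. The step drawn here, read from left to right, is a 1,3-dipolar cycloaddition of a diazo compound to an alkyne. The diazo compound `CC(=O)[CH:2]=[N+:1]=[N-:6]` holds a chain of C2, N1 and N6: C2 carries one hydrogen and an acetyl group and is double-bonded to N1, which bears a formal positive charge, while the terminal N6 bears a formal negative charge. The alkyne `C[C:4]#[C:8]Br` has C4 and C8 joined by a triple bond, with a methyl group on C4 and a bromine atom on C8. The product `CC(=O)[C@@H:2]1[N:1]=[N:6][C:8](Br)=[C:4]1C` is a neutral five-membered ring of C2, N1, N6, C8 and C4, in which N1 and N6 are doubly bonded. C2-C4 joins the acetyl-bearing carbon to the methyl-bearing alkyne carbon, and N6-C8 joins the terminal nitrogen to the bromine-bearing carbon. C2-N1 drops to a single bond, and C4-C8 drops to a double bond. In the ring, C2 has four single bonds, to hydrogen, the acetyl carbon, N1 and C4, and it is drawn as one stereoisomer. All energies are electronic energies in the gas phase; by reaction energy is meant the difference between the separate, relaxed molecules of the two sides; the two levels differ in how the energy is computed, not in the structures: the geometries are those of B3LYP-D3(BJ)/def2-SVP. This step's reaction energy reads -50.2 kcal/mol at B3LYP-D3(BJ)/def2-SVP and -53.0 kcal/mol at ωB97M-V/def2-TZVP; the shift is -2.8 kcal/mol. Within the class, over 479 counted steps, the shift has a median of -2.4 kcal/mol, eight of ten from -4.2 kcal/mol to -0.6 kcal/mol; among those counted, this step lies inside that span. Given a further step of the class, the estimate of the reaction energy at ωB97M-V/def2-TZVP is the value at B3LYP-D3(BJ)/def2-SVP less 2.4 kcal/mol, allowing 1.8 kcal/mol (how far that span reaches from its median); the margin tells how well the one level can stand in for the other in this class, not how accurate either is. For this step the rule yields -50.2 kcal/mol less 2.4 kcal/mol, that is -52.6 kcal/mol, where ωB97M-V/def2-TZVP gives -53.0 kcal/mol; the two values lie 0.4 kcal/mol apart, inside the margin.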